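`OC[C:5]([CH2:2][O:1][CH:7]=[CH2:6])=[CH2:8]`

The ring of atoms in which the bonds change has six atoms at the saddle point, in a chair, and it runs C6, C7, O1, C2, C5, C8 and back to C6. The reaction as drawn is `OC[C:5]([CH2:2][O:1][CH:7]=[CH2:6])=[CH2:8]>>OC[C:5](=[CH2:2])[CH2:8][CH2:6][CH:7]=[O:1]`. I start with the reactant, `[CH2:6]=[CH:7][O:1][CH2:2][C:5](=[CH2:8])CO`, and read along the chain. C6 and C7 are the two carbons of a vinyl group, and C7 carries the ether oxygen O1. From O1 a methylene carbon, C2, leads on to C5. C5 is doubly bonded to the methylene end C8, and it also carries a hydroxymethyl group. No bond of that group changes. So the reactant has two carbon-carbon double bonds, C6-C7 and C5-C8, linked through O1 and C2, and each has a methylene end, C6 and C8.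

Now the product, `[CH2:2]=[C:5](CO)[CH2:8][CH2:6][CH:7]=[O:1]`, read the same way. C6 and C8 are bonded to each other, so C6-C8 forms. O1 no longer has C2 as a neighbour, so O1-C2 breaks. C7 carries O1 as an aldehyde group, so C7-O1 rises to a double bond and C6-C7 drops to a single bond. At the far end of the ring atoms, C2 is a methylene end doubly bonded to C5, so C2-C5 rises to a double bond and C5-C8 drops to a single bond. That makes six bonds changing in the same step: one forms, one breaks, and four change order. Neither drawn molecule contains a ring; both are open chains. The product has an aldehyde at one end of its chain and the alcohol at the other, with a methylene branch on C5.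

Each number in a solvent rests on single points at the gas-phase geometries, in electronic energy at B3LYP-D3(BJ)/def2-SVP, and is set against the gas phase; the barrier is counted from the minimum at the reactant end of the path; up to 0.5 kcal/mol counts as about the same. The calculation gives this rearrangement a barrier of 23.2 kcal/mol in the gas phase. In acetonitrile the conductor-like model leaves the barrier unchanged to the tenth of a kcal/mol and SMD lowers it by 0.3 kcal/mol: both count as about the same as in the gas phase. In toluene the conductor-like model leaves the barrier unchanged to the tenth of a kcal/mol and SMD lowers it by 0.5 kcal/mol: both count as about the same as in the gas phase. Between the two solvents in the conductor-like model the barrier differs by 0.0 kcal/mol, which counts as about the same. The charges are IAO charges. The labelled atoms are C6, C7, O1, C2, C5 and C8 as drawn, and the bonds that change at them are C6-C8, O1-C2, C7-O1, C2-C5, C6-C7 and C5-C8. At the transition state the labelled atoms bear 0.15 e more charge, signs aside, than at the reactant end of the path. Of every 100 steps computed alike whose labelled atoms bear over 0.10 e more charge, signs aside, at the transition state, acetonitrile in the conductor-like model lowers the barrier in 64, leaves it about the same in 20 and raises it in 16: this step is one of the 20 with about the same barrier; in SMD acetonitrile leaves this step's barrier about the same.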